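A student asks: how high is the barrier for `C[CH2:4][CH2:3][N:2](N)[CH:1](N)N>>N[N+:2]([C-:1](N)N)=[CH2:3].C[CH3:4]`, and how far does that number differ from one level of theory to the next?

Let us begin with the bonds. C4-H1 forms, C1-H1 breaks and C3-C4 breaks: one bond is made and two are lost. Now read the structures atom by atom. In the reactant `C[CH2:4][CH2:3][N:2](N)[CH:1](N)N`, C1 carries two amino groups and H1, and it is joined to N2. N2 carries a third amino group and the propyl chain, which starts at C3 and runs through C4 to a terminal methyl group. H1 leaves C1 and ends up on C4. C4 and its methyl group then depart as `CC`. What remains is `[CH2:3]=[N+:2](N)[C-:1](N)N`, drawn with a formal plus charge on N2 and a formal minus charge on C1, and with C3 as a methylene end. One molecule has become two.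

The saddle point of this step and the minima on both sides were optimised at B3LYP-D3(BJ)/def2-SVP, the geometry's own level. Every other level in this answer is a single point on those geometries. That leaves three questions for you to keep in mind. What does each level give for the climb from the reactant end to the saddle point? What does each give for the energy between the two ends of the path? And how far does each stand from the geometry's own level?

Take the barriers one by one. What follows is electronic energy at B3LYP-D3(BJ)/def2-SVP in the gas phase wherever nothing else is named, with each barrier counted from the minimum at the reactant end of the path. The geometry's own level gives a barrier in electronic energy above the minimum at the reactant end of the path at B3LYP-D3(BJ)/def2-SVP in the gas phase that comes to 78.4 kcal/mol. The first single point, with the dispersion term left off, comes out as a barrier in electronic energy above the minimum at the reactant end of the path at B3LYP/def2-SVP//B3LYP-D3(BJ)/def2-SVP in the gas phase that comes to 78.9 kcal/mol. The next single point, with a different functional and basis set, yields a barrier in electronic energy above the minimum at the reactant end of the path at M06-2X/def2-TZVP//B3LYP-D3(BJ)/def2-SVP in the gas phase that comes to 86.5 kcal/mol. The last single point brings a barrier in electronic energy above the minimum at the reactant end of the path at ωB97M-V/def2-TZVP//B3LYP-D3(BJ)/def2-SVP in the gas phase that comes to 86.8 kcal/mol.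

Now the two ends of the path, taken in the order used for the barriers. First comes a reaction energy of 35.5 kcal/mol in electronic energy between the minima at the two ends of the path at B3LYP-D3(BJ)/def2-SVP in the gas phase. Beside it stands a reaction energy of 33.9 kcal/mol in electronic energy between the minima at the two ends of the path at B3LYP/def2-SVP//B3LYP-D3(BJ)/def2-SVP in the gas phase. Next we have a reaction energy of 41.3 kcal/mol in electronic energy between the minima at the two ends of the path at M06-2X/def2-TZVP//B3LYP-D3(BJ)/def2-SVP in the gas phase. The last of the four is a reaction energy of 41.5 kcal/mol in electronic energy between the minima at the two ends of the path at ωB97M-V/def2-TZVP//B3LYP-D3(BJ)/def2-SVP in the gas phase.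

Only now do we set the barriers against the geometry's own level, and the dispersion term comes first: at B3LYP-D3(BJ)/def2-SVP, in electronic energy, the D3(BJ) dispersion term moves the barrier, counted from the minimum at the reactant end of the path, by 0.4 kcal/mol, which counts as about the same. Next, in electronic energy in the gas phase, the change from B3LYP-D3(BJ)/def2-SVP to M06-2X/def2-TZVP//B3LYP-D3(BJ)/def2-SVP raises the barrier, counted from the minimum at the reactant end of the path, by 8.1 kcal/mol. Finally, in electronic energy in the gas phase, the change from B3LYP-D3(BJ)/def2-SVP to ωB97M-V/def2-TZVP//B3LYP-D3(BJ)/def2-SVP raises the barrier, counted from the minimum at the reactant end of the path, by 8.4 kcal/mol.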